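`C[C:3][Cl:2].COC[SiH:9](C)C`

The bonds C3-Si9 and C3-H9 have to be made and the bond Si9-H9 has to be broken in `C[C:3][Cl:2].COC[SiH:9](C)C>>COC[Si:9](C)(C)[C@@H:3](C)[Cl:2]`. The step drawn here, read from left to right, is an insertion of a singlet carbene into the Si-H bond of a hydrosilane. Two molecules stand on the left. The carbene `C[C:3][Cl:2]` has C3 bonded to two atoms only, the carbon of a methyl group and the chlorine Cl2. The hydrosilane `COC[SiH:9](C)C` carries at Si9 the hydrogen H9, two methyl groups and a methoxymethyl group, whose ether oxygen lies one carbon away from the silicon. One molecule stands on the right, the product `COC[Si:9](C)(C)[C@@H:3](C)[Cl:2]`. In it, Si9 has C3 in the place of H9, and H9 passes to C3. C3 then carries four different substituents: the silyl group at Si9, the former H9, Cl2 and the methyl group. The drawing gives this stereocentre one defined configuration.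

The comparison is of electronic energies in the gas phase; a reaction energy is the difference between the separate, relaxed molecules of the two sides; the geometries come from B3LYP-D3(BJ)/def2-SVP and stay the same at both levels. The reaction energy of this step is -87.9 kcal/mol at B3LYP/def2-SVP, -95.4 kcal/mol at B3LYP-D3(BJ)/def2-SVP; the shift is -7.5 kcal/mol. Among the 39 steps counted for this class, the same change of level shifts the reaction energy by -6.7 kcal/mol in the median, by -8.3 kcal/mol to -5.0 kcal/mol in eight of ten; this step is among those counted and lies inside that span. As to a further step of the class, the reaction energy at B3LYP-D3(BJ)/def2-SVP is estimated as the one at B3LYP/def2-SVP less 6.7 kcal/mol, allowing 1.7 kcal/mol, that span's farthest reach from its median; the margin tells how well the one level can stand in for the other in this class, not how accurate either is. Applied to this step, the rule turns -87.9 kcal/mol into -94.6 kcal/mol (less 6.7 kcal/mol); the value computed at B3LYP-D3(BJ)/def2-SVP is -95.4 kcal/mol, 0.8 kcal/mol away, inside the margin.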